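Which groups sit on the atoms that will react? The first molecule is `C1CC12[CH:6]=[CH:7][CH:4]=[CH:9]2`, a five-membered carbon ring. C6-C7 and C4-C9 are drawn as double bonds, and the single bond C7-C4 joins them. C6, C7, C4 and C9 each carry one hydrogen. C6 and C9 are both bonded to the fifth ring atom, a spiro carbon shared with a cyclopropane ring. C7 and C4 have no bond to that carbon.

The second molecule is `Fc1cccc([CH:3]=[O:2])c1`. Here C3 is an aldehyde carbon, with one hydrogen, a double bond to O2 and an aryl ring. That ring bears a fluorine meta to the ring carbon holding C3. O2 carries nothing else.

Which bonds must change? The four carbons C6, C7, C4 and C9 make up a diene, and C3-O2 is the double bond that meets it. The reaction as drawn is `C1CC12[CH:6]=[CH:7][CH:4]=[CH:9]2.Fc1cccc([CH:3]=[O:2])c1>>Fc1cccc([C@H:3]2[C@H:6]3C4(CC4)[C@H:9]([CH:4]=[CH:7]3)[O:2]2)c1`. C6-C3 forms, and C9-O2 forms. C7-C4 rises to a double bond. C6-C7 drops to a single bond, C4-C9 drops to a single bond, and C3-O2 drops to a single bond. The new six-membered ring holds C3, C6, C7, C4, C9 and O2, and the spiro carbon bridges C6 and C9.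

Where do the paths part? Both make the same two bonds, C6-C3 and C9-O2, and they go by the names exo and endo. The exo path leads to `Fc1cccc([C@@H:3]2[O:2][C@H:9]3[CH:4]=[CH:7][C@@H:6]2C32CC2)c1`, and the endo path leads to `Fc1cccc([C@@H:3]2[O:2][C@@H:9]3[CH:4]=[CH:7][C@H:6]2C32CC2)c1`. These two products have the same connectivity and differ in the relative configuration at C3, C6 and C9.

What would the structures alone lead one to expect of the two approaches? The forecaster reasoned that an endo aryl ring would lie over C7 and C4. It expected a favourable contact between that ring and the diene. The forecaster argued that an exo aryl ring would come near the spiro cyclopropane. It expected the two methylene carbons of that small ring to stand in the aryl ring's way. The forecaster expected that the endo path would have the lower barrier; it guessed a size for the gap as well.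

Unless something else is named, barriers are counted from the separated molecules and given in electronic energy, in the gas phase, at ωB97M-V/def2-TZVP//B3LYP-D3(BJ)/def2-SVP. As to the two barriers, the blind forecast that the endo path would have the lower barrier holds: the barrier in electronic energy above the separated molecules at ωB97M-V/def2-TZVP//B3LYP-D3(BJ)/def2-SVP in the gas phase on the exo path, 23.3 kcal/mol, is higher than that on the endo path, 21.2 kcal/mol. The blind forecast of 1.5 kcal/mol for the gap by which the endo path would lie below the other, both barriers taken in electronic energy above the separated molecules at ωB97M-V/def2-TZVP//B3LYP-D3(BJ)/def2-SVP in the gas phase, came out 0.6 kcal/mol too small, which counts as a hit.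

What does the gap come to in the calculation, and which path does it pick out? The barrier in electronic energy above the separated molecules at ωB97M-V/def2-TZVP//B3LYP-D3(BJ)/def2-SVP in the gas phase of the endo path lies 2.1 kcal/mol below that of the exo path, and the endo path is favoured over the exo path, of the paths computed.

What do the two transition states share? On each path the reacting atoms form a ring of six atoms, exo on one path and endo on the other. Bond orders are Wiberg bond orders in the IAO basis and charges are IAO charges, at B3LYP-D3(BJ)/def2-SVP. The transition state is central in both paths.

How do the forming bonds and the charges on the reacting atoms compare? The two paths are about the same in the mean share of their change in bond order that the two forming bonds have made, the charge on C6, the charge on C9, the charge on C3, the charge on O2 and the synchronicity, all at the transition state.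

And the products of the two paths? The reaction energy in electronic energy between the separate, relaxed molecules of the two sides at ωB97M-V/def2-TZVP//B3LYP-D3(BJ)/def2-SVP in the gas phase on the exo path, -6.3 kcal/mol, and that on the endo path, -6.4 kcal/mol, are about the same.

One comparison of barriers remains. The barrier in electronic energy above the separated molecules at B3LYP-D3(BJ)/def2-SVP in the gas phase on the endo path, 18.9 kcal/mol, is lower than that on the exo path, 20.6 kcal/mol.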